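Which bonds have to be made, and which broken, in `C/[N+:2]([CH2-:5])=[CH:7]\C#N.CS[C:8]#[C:1]C>>CS[C:8]1=[C:1](C)[CH2:5][N:2](C)[C@@H:7]1C#N`? The step drawn here, read from left to right, is a 1,3-dipolar cycloaddition of an azomethine ylide to an alkyne. Two bonds form, C7-C8 and C5-C1, and nothing is broken outright in the drawing. C8-C1 drops from a triple to a double bond, N2-C7 drops from a double to a single bond, and C5-N2 is drawn as a single bond on both sides of the arrow.

Now look at the partners, one at a time. What do you find along the reacting chain of the ylide, `[CH2-:5]/[N+:2](C)=[CH:7]/C#N`? You find three atoms. C5 is a methylene end with two hydrogens and a formal negative charge. N2 carries the formal positive charge and a methyl group, and it is double-bonded to C7. C7 bears one hydrogen and the cyano group.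

What sits at the two ends of the alkyne, `C[C:1]#[C:8]SC`? C8 bears a methylthio group, joined through sulfur, and C1 bears a methyl group. The two ends differ, and you need the labels to see which goes where. As drawn, the cyano-bearing C7 joins the sulfur-bearing C8, and the methylene carbon C5 joins the methyl-bearing C1.

What is new in the product, `CS[C:8]1=[C:1](C)[CH2:5][N:2](C)[C@@H:7]1C#N`? It has a five-membered ring of C8, C1, C5, N2 and C7, and neither formal charge remains. The ring double bond carries the methylthio group on C8 and the methyl group on C1, and C7 is now a stereocentre holding its hydrogen and the cyano group.

Counted from the complex of the two partners: electronic energies, gas phase, geometries from B3LYP-D3(BJ)/def2-SVP throughout. At B3LYP-D3(BJ)/def2-SVP the saddle point lies 0.2 kcal/mol below the separated molecules and above the complex to which they first bind, 6.4 kcal/mol below them: the barriers here count from that complex. The depth of the complex is no sharp number here: in a double-zeta basis close partners borrow each other's basis functions, and that lowers both the complex and the transition state by a few kcal/mol against the separated molecules. This step's barrier is 6.2 kcal/mol at B3LYP-D3(BJ)/def2-SVP and 7.3 kcal/mol at B3LYP-D3(BJ)/def2-TZVP: it moves by +1.1 kcal/mol. Over 137 steps of the class, computed alike, that change has a median of +0.9 kcal/mol; its middle eight tenths run from +0.2 kcal/mol to +1.4 kcal/mol: this step lies inside that span. What to allow for on a next step of this class computed alike: 0.7 kcal/mol around the barrier at B3LYP-D3(BJ)/def2-SVP with the class's median added, as in eight of ten or more of these steps. On this step itself 6.2 kcal/mol with the median added gives 7.1 kcal/mol, 0.2 kcal/mol from the 7.3 kcal/mol at B3LYP-D3(BJ)/def2-TZVP: within that allowance; without the median added the miss is 1.1 kcal/mol; this step is itself among the 137 steps counted.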